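Two groups frame the step `c1cc[c:6]([CH-:1][O:7][CH2:9]/[CH:2]=[CH:4]/C2CC2)cc1>>c1cc[c:6]([C@@H:1]([C@@H:4](C2CC2)[CH:2]=[CH2:9])[O-:7])cc1`: a phenyl ring on the carbanion carbon C1, attached through the ring carbon C6, and a cyclopropyl ring on the alkene carbon C4. Between these two carbons runs an ether chain. C1 is bonded to O7, O7 to the methylene carbon C9, C9 to C2, and C2 carries the double bond to C4. That double bond is drawn trans, with C9 and the cyclopropyl ring on opposite sides. C1 and C4 thus stand at the two ends of a chain of five atoms. In the reactant `[CH:2](=[CH:4]\C1CC1)/[CH2:9][O:7][CH-:1][c:6]1ccccc1` the formal negative charge stands on C1, which also bears one hydrogen.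

Reading across the arrow, one carbon-carbon bond forms, C4-C1, and one carbon-oxygen bond breaks, C9-O7. O7 stays bonded to C1 and now bears the formal negative charge, as the oxygen of an alkoxide. In the same step C2-C9 rises to a double bond and C4-C2 drops to a single bond. The product `[CH2:9]=[CH:2][C@H:4](C1CC1)[C@@H:1]([O-:7])[c:6]1ccccc1` therefore ends in a vinyl group, made of C2 and C9, with C9 as a methylene end. C1 carries the phenyl ring, one hydrogen, O7 and C4. C4 carries the cyclopropyl ring, one hydrogen, C1 and C2. Both carbons are drawn as stereocentres with a defined configuration. The three-membered ring stays intact as drawn. Reactant and product are isomers with the same overall charge.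

Each number in a solvent rests on single points at the gas-phase geometries, in electronic energy at B3LYP-D3(BJ)/def2-SVP, and is set against the gas phase; the barrier is counted from the minimum at the reactant end of the path; up to 0.5 kcal/mol counts as about the same. For the step as drawn, the calculation finds a barrier of 4.1 kcal/mol in the gas phase. Acetonitrile raises the barrier by 1.0 kcal/mol in the conductor-like model and raises it by 2.1 kcal/mol in SMD. Toluene raises the barrier by 0.5 kcal/mol in the conductor-like model and raises it by 0.9 kcal/mol in SMD: the first counts as about the same as in the gas phase. In the conductor-like model the barrier comes out about the same in acetonitrile and in toluene: 0.5 kcal/mol apart. In `[CH2:9]=[CH:2][C@H:4](C1CC1)[C@@H:1]([O-:7])[c:6]1ccccc1` the phenyl ring and the cyclopropyl ring stand on the adjacent carbons C1 and C4. The charges are IAO charges. The labelled atoms are, as drawn, the carbanion carbon C1, the ring carbon C6 that it is attached to, the ether oxygen O7, the methylene carbon C9 and the alkene carbons C2 and C4; at them C4-C1 forms, C9-O7 breaks, C2-C9 rises to a double bond and C4-C2 drops to a single bond. Signs aside, the labelled atoms bear about as much charge at the transition state as at the reactant end of the path. Of every 100 steps computed alike whose labelled atoms bear about as much charge, signs aside, at the transition state, acetonitrile in the conductor-like model lowers the barrier in 46, leaves it about the same in 36 and raises it in 18: this step is one of the 18 with the higher barrier; in SMD acetonitrile raises this step's barrier.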